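`[H]/N=[C:10]1\C[CH2:6][C:2]1=O>>[H]/N=[CH:10]\C[CH:6]=[C:2]=O` is the first reaction, and `O=[CH:9][CH:5]=[O:12]>>[O+:12]#[C-:5].O=[CH2:9]` is the second reaction. Do the barriers of these reactions keep their order and their separation on the way from electronic energy to free energy?

The first reaction starts from a four-membered carbon ring, `[H]/N=[C:10]1\C[CH2:6][C:2]1=O`. Two neighbouring ring carbons carry double bonds to heteroatoms: C2 is a ketone carbon, and C10 is an imine carbon whose nitrogen bears one hydrogen. The remaining two ring members are methylene groups. One of them, C6, is bonded to C2 and holds the hydrogen H6; the unlabelled one joins C6 to C10. In the ring, C6 and C10 are not bonded to each other; each is bonded to C2 and to the unlabelled methylene carbon. The ring bond C2-C10, which links the ketone carbon to the imine carbon, breaks, and the ring is open. C6-H6 breaks, and the new bond C10-H6 forms, which places the hydrogen on the imine carbon. C6-C2 rises to a double bond. The product `[H]/N=[CH:10]\C[CH:6]=[C:2]=O` is an open chain. At one end stands a ketene, in which C6 is doubly bonded to C2 and C2 is doubly bonded to oxygen. At the other end stands an aldimine, in which C10 bears the former H6 and keeps its double bond to nitrogen. A methylene group lies between the two ends. The ketene unit and the hydrogen on the imine carbon are new; the ring and the ketone are gone. At the saddle point the atoms C10, H6, C6 and C2 form a ring of four atoms.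

The second reaction starts from `O=[CH:9][CH:5]=[O:12]`, a chain of two carbons, each of them an aldehyde carbon with one hydrogen and one doubly bonded oxygen. C5 bears H5 and O12; C9 bears its own hydrogen and an unlabelled oxygen. The central bond C9-C5 breaks. C5-H5 breaks, and the new bond C9-H5 forms. The bond between C5 and O12 is drawn double in the aldehyde and triple in carbon monoxide. The products are `[O+:12]#[C-:5]`, carbon monoxide, made of C5 and O12, and `O=[CH2:9]`, formaldehyde, in which C9 holds two hydrogens, the former H5 among them. At the saddle point C9, H5 and C5 form a ring of three atoms, and the carbon-oxygen bond of the departing carbon monoxide lies outside it.

Read side by side, both drawings show a hydrogen passing from one carbon to another carbon, a carbon-carbon bond at a carbonyl carbon being cut, and a carbonyl carbon that ends with a new multiple bond. The drawings differ in much else. In the ring compound the carbon that gives up the hydrogen, C6, is not an end of the carbon-carbon bond that is cut, while the carbon that receives it, C10, is. In the dialdehyde the giving carbon C5 and the receiving carbon C9 are the two ends of the cut bond. The ring compound contains nitrogen, a ring and two methylene groups, and it has five bonds to hydrogen, four on carbon and one on nitrogen. The dialdehyde has none of these groups and has two bonds to hydrogen, both on carbon. For the ring opening and the fragmentation, the second reaction turns one molecule into two, the first reaction one into one; in both a hydrogen is among the atoms whose bonds form or break.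

All barriers here stand at ωB97M-V/def2-TZVP on geometries from B3LYP-D3(BJ)/def2-SVP in the gas phase; each barrier is counted from the minimum at the reactant end of the path. A frequency calculation at B3LYP-D3(BJ)/def2-SVP gives the zero-point and thermal terms; the temperature is 298.15 K. The first reaction's barrier in kcal/mol: electronic energy 78.6; with zero-point energy 74.5; enthalpy 74.5; free energy (harmonic, 1 atm) 74.7; free energy (low modes after Grimme, 1 M) 74.5. The second reaction's barrier in kcal/mol: electronic energy 78.4; with zero-point energy 75.2; enthalpy 75.4; free energy (harmonic, 1 atm) 74.5; free energy (low modes after Grimme, 1 M) 74.5. From 1 atm to 1 M neither free-energy barrier moves: in each reaction one species becomes one saddle point. The low modes' treatment after Grimme moves the first reaction's barrier by about -0.1 and the second's by about 0.0 kcal/mol in the last step, apart from the standard state.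

With the ring opening set against the fragmentation of the dialdehyde, the first reaction's barrier less the second's is +0.2 kcal/mol in electronic energy and 0.0 kcal/mol in free energy (low modes after Grimme, 1 M): the gap moves by no more than 1.0 kcal/mol. For the opening of the four-membered ring to the ketene, -4.1 kcal/mol is the first reaction's zero-point step; the 554 reactions in which one molecule stays one, where a hydrogen goes from carbon to carbon, have a median of -3.4, with the first tenth at -4.5 and the last at -2.5 kcal/mol: it lies between the two tenths. For the cleavage into carbon monoxide and formaldehyde, the second reaction's zero-point step, -3.2 kcal/mol, lies above the last tenth of the 276 reactions in which one molecule ends as more, where a hydrogen goes from carbon to carbon: median -4.7, first and last tenth -5.8 and -3.4 kcal/mol. For ketene formation and carbon monoxide release, adding zero-point energy moves the first reaction's barrier by -4.1 and the second reaction's by -3.2 kcal/mol: the first reaction's step is the lower by 0.9 kcal/mol. Counting modes for the ring compound and the dialdehyde, the first reaction has five modes above 2,500 cm-1 in the reactant and four at the saddle point; the second has two and two; in both the first count equals the number of bonds to hydrogen atoms. For the hydrogen transfer in each molecule, of the two zero-point steps the modes above 2,500 cm-1 give -4.5 in the first reaction and +0.4 kcal/mol in the second reaction, 4.9 kcal/mol apart, the lower in the first reaction; all other modes together give +0.4 and -3.6 kcal/mol. With one chain kept whole and the other divided into carbon monoxide and formaldehyde, against the run of pairs of this kind, of which 65 in 100 show it, the reaction whose molecule ends as more does not have the lower zero-point step.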